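Take the reaction as drawn, `C[C:1](=O)[N:9](C)[CH:6](C)[O:4]O>>C/[N:9]=[CH:6]\C.C[C:1](=O)[O:4]O`, and look at what sits on the reacting atoms. C1 is the carbonyl carbon of an acetyl group, and N9 is an amide nitrogen that also bears a methyl group. C6 carries a methyl group and a hydrogen, and it is bonded to both N9 and O4. O4 is the inner oxygen of a hydroperoxy group, and its other neighbour is the oxygen that bears the hydrogen. The bonds that change in this step: a carbon-oxygen bond forms, a carbon-nitrogen bond breaks, a carbon-oxygen bond breaks and a carbon-nitrogen single bond becomes a double bond; the members of its class, steps that start from one molecule, drawn from two public data sets and recomputed here, share this pattern. The sorting looks at the changing bonds and at which of them share an atom, at nothing beyond in the molecule; the members hold up to 10 non-hydrogen atoms.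

Now you can read the step off the labels. What do you start from? One molecule, an amide whose nitrogen is bonded to a carbon bearing the hydroperoxy group. Which bonds change? The new bond is C1-O4, while N9-C1 breaks, so the acetyl group ends up on O4. C6-O4 breaks in the same step, and C6-N9 rises to a double bond. Which atoms take part at the saddle point? C1, N9, C6 and O4, which form a ring of four atoms there. And what do you have at the end? Two molecules: `C/C=N\C`, an imine, and `CC(=O)OO`, peracetic acid. In this class one molecule passes through the saddle point; its barriers here are measured from the minimum at the reactant end of the path, at B3LYP-D3(BJ)/def2-SVP, on that level's own geometries and harmonic frequencies, the gas ideal at 1 atm, 298.15 K. A free energy of activation holds more than the electronic barrier: the changes in zero-point energy and thermal enthalpy, and the entropy change times minus the temperature. The electronic barrier of this step, 48.3 kcal/mol, becomes 46.5 kcal/mol in free energy: the correction amounts to -1.8 kcal/mol. 134 of this class's steps give a median correction of -2.9 kcal/mol; their middle four fifths span -4.4 kcal/mol to -1.5 kcal/mol; the step told here lies inside that range. With only the electronic barrier of a further step in hand: take off 2.9 kcal/mol, keep 1.5 kcal/mol as margin; at least four of five counted steps lay inside. What the median correction gives here, 45.4 kcal/mol, misses the computed 46.5 kcal/mol by 1.1 kcal/mol: inside the margin.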